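Start with what the drawing gives you: `O=c1o[c:9](C(F)(F)F)[cH:5][cH:1][cH:4]1.C[C:3]#[CH:7]>>C[C:3]1=[CH:7][C@:9]2(C(F)(F)F)OC(=O)[C@H:4]1[CH:1]=[CH:5]2`. Which groups sit at the reacting atoms? C9 carries the trifluoromethyl group and is bonded to the ring oxygen. C4 stands next to the carbonyl carbon. On the alkyne, C3 bears the methyl group and C7 a hydrogen. C4-C3 and C9-C7 form, C1-C5 rises to a double bond, C3-C7 drops from a triple to a double bond, and C1-C4 and C5-C9 drop to single bonds. As drawn, from left to right, this step is a Diels-Alder reaction of a 2-pyrone with an alkyne.

What should you make of this from the structures alone? The forecaster reasoned that the pyrone ring would be a reluctant diene, since its delocalization would have to be given up. It reasoned that the trifluoromethyl group on C9 would lower the frontier orbitals of the diene. It judged that propyne would be an acceptable but unactivated partner. It expected the stiff alkyne to add with more difficulty than a comparable alkene. The forecaster concluded that the barrier would stand above those of simple additions of a diene to an alkene. The forecaster reasoned that trading two pi bonds for two sigma bonds should release plenty of energy. It expected the lost delocalization and the bridged lactone to eat a substantial part of that and leave a moderately downhill step.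

So how high is the climb? What follows is electronic energy at ωB97M-V/def2-TZVP on geometries from B3LYP-D3(BJ)/def2-SVP in the gas phase wherever nothing else is named, with each barrier counted from the separated molecules. The calculation arrives at a 22.1 kcal/mol barrier in electronic energy above the separated molecules at ωB97M-V/def2-TZVP//B3LYP-D3(BJ)/def2-SVP in the gas phase. The blind forecast of 29.0 kcal/mol for the barrier in electronic energy above the separated molecules at ωB97M-V/def2-TZVP//B3LYP-D3(BJ)/def2-SVP in the gas phase was 6.9 kcal/mol too high.

But where do you start counting? The two partners can also sit together as a complex, and from that minimum you get a 26.9 kcal/mol barrier in electronic energy above the complex of the two partners at ωB97M-V/def2-TZVP//B3LYP-D3(BJ)/def2-SVP in the gas phase. How far apart do the two zeros lie? Counted from the complex of the two partners the barrier in electronic energy at B3LYP-D3(BJ)/def2-SVP in the gas phase is 6.6 kcal/mol higher than counted from the separated molecules. Keep basis-set superposition in mind: with a double-zeta basis, partners that sit close use each other's basis functions, so the complex and the saddle point both come out a few kcal/mol too low relative to the separated molecules.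

Now keep the structures and change the method. What happens to the number? On the geometries optimised at B3LYP-D3(BJ)/def2-SVP, the saddle point's and those of the minima on both sides, the barrier in electronic energy above the separated molecules in the gas phase comes to 18.1 kcal/mol at B3LYP-D3(BJ)/def2-SVP, 25.8 kcal/mol at B3LYP/6-31G(d), 20.3 kcal/mol at M06-2X/6-311+G(d,p) and 22.1 kcal/mol at ωB97M-V/def2-TZVP. Take the widest step on that list: in electronic energy in the gas phase, the change from B3LYP-D3(BJ)/def2-SVP to B3LYP/6-31G(d)//B3LYP-D3(BJ)/def2-SVP raises the barrier, counted from the separated molecules, by 7.7 kcal/mol. Now take another of the methods: in electronic energy in the gas phase, the change from B3LYP-D3(BJ)/def2-SVP to M06-2X/6-311+G(d,p)//B3LYP-D3(BJ)/def2-SVP raises the barrier, counted from the separated molecules, by 2.2 kcal/mol.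

And if you surround the molecules with a continuum? Going from the gas phase to a conductor-like polarizable continuum model of toluene at B3LYP-D3(BJ)/def2-SVP, in electronic energy, moves the barrier, counted from the separated molecules, by 0.8 kcal/mol, which counts as about the same, and going from the gas phase to the SMD (solvation model based on density) continuum model of toluene at B3LYP-D3(BJ)/def2-SVP, in electronic energy, raises the barrier, counted from the separated molecules, by 1.1 kcal/mol. Then comes the second solvent: going from the gas phase to a conductor-like polarizable continuum model of acetonitrile at B3LYP-D3(BJ)/def2-SVP, in electronic energy, raises the barrier, counted from the separated molecules, by 1.5 kcal/mol, and going from the gas phase to the SMD (solvation model based on density) continuum model of acetonitrile at B3LYP-D3(BJ)/def2-SVP, in electronic energy, raises the barrier, counted from the separated molecules, by 1.5 kcal/mol.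

Where does the step lead? The path ends with a reaction energy of -36.6 kcal/mol in electronic energy between the minima at the two ends of the path at ωB97M-V/def2-TZVP//B3LYP-D3(BJ)/def2-SVP in the gas phase. The calculation also has a reaction energy of -32.0 kcal/mol in electronic energy between the minima at the two ends of the path at B3LYP-D3(BJ)/def2-SVP in the gas phase. Beside these stands a reaction energy of -41.4 kcal/mol in electronic energy between the separate, relaxed molecules of the two sides at ωB97M-V/def2-TZVP//B3LYP-D3(BJ)/def2-SVP in the gas phase. The blind forecast of -24.0 kcal/mol for the reaction energy in electronic energy between the separate, relaxed molecules of the two sides at ωB97M-V/def2-TZVP//B3LYP-D3(BJ)/def2-SVP in the gas phase was 17.4 kcal/mol too high.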